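Student: How high is the barrier of this step, and how does the number move when the level of theory changes?

Tutor: Let us begin with the structures. In `C/[N:8]=[O+:9]/[C-:1](C)C` the carbon C1 bears a formal negative charge and two methyl groups, and it is bonded to O9, which bears a formal positive charge. O9 is doubly bonded to N8, and N8 carries one methyl group. The partner `O=[CH:5]O` has the carbon C5, which holds a carbonyl oxygen, a hydroxyl group and the hydrogen H5. In the product `C[NH:8][O:9][C:1](C)(C)[C:5](=O)O` the carboxyl carbon sits on C1 and the former H5 sits on N8. So two bonds are made and one is given up: C1-C5 forms, N8-H5 forms, and C5-H5 breaks. At the saddle point the reacting atoms C1, C5, H5, N8 and O9 form a ring of five atoms.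

What does this climb cost? A convention comes before any energy: barriers are counted from the separated molecules; unless something else is named they are given in electronic energy, in the gas phase, at B3LYP-D3(BJ)/def2-SVP. For the geometry's own level the calculation gives a barrier of 6.6 kcal/mol in electronic energy above the separated molecules at B3LYP-D3(BJ)/def2-SVP in the gas phase.

What do the two other functionals give as single points on the same set of optimised structures? With the one named second, the calculation gives a barrier of 10.5 kcal/mol in electronic energy above the separated molecules at M06-2X/def2-TZVP//B3LYP-D3(BJ)/def2-SVP in the gas phase. Against the geometry's own level, going from B3LYP-D3(BJ)/def2-SVP to M06-2X/def2-TZVP//B3LYP-D3(BJ)/def2-SVP, in electronic energy in the gas phase, raises the barrier, counted from the separated molecules, by 3.9 kcal/mol. With the remaining functional the calculation gives a barrier of 9.6 kcal/mol in electronic energy above the separated molecules at ωB97M-V/def2-TZVP//B3LYP-D3(BJ)/def2-SVP in the gas phase. As for its shift, going from B3LYP-D3(BJ)/def2-SVP to ωB97M-V/def2-TZVP//B3LYP-D3(BJ)/def2-SVP, in electronic energy in the gas phase, raises the barrier, counted from the separated molecules, by 3.0 kcal/mol.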